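The reactant is an allyl aryl ether: a benzene ring bearing an allyloxy group and, opposite to it, a dimethylamino group. The product is a cyclohexadienone that carries the allyl group on the ring carbon next to the carbonyl group.

`CN(C)[c:5]1[cH:13][cH:9][c:8]([O:4][CH2:6][CH:1]=[CH2:12])[cH:2][cH:10]1>>CN(C)[C:5]1=[CH:13][C@H:9]([CH2:12][CH:1]=[CH2:6])[C:8](=[O:4])[CH:2]=[CH:10]1`

One bond forms, C9-C12, and one bond breaks, O4-C6.

Atom by atom, the IAO charge, at B3LYP-D3(BJ)/def2-SVP, in e at the reactant end of the path, then at the transition state, then at the product end: C9 -0.15, -0.14, -0.15; C8 0.16, 0.26, 0.35; O4 -0.37, -0.45, -0.41; C6 -0.03, -0.17, -0.29; C1 -0.14, -0.16, -0.11; C12 -0.28, -0.22, -0.22; C13 -0.19, -0.22, -0.20; C5 0.10, 0.09, 0.08; C10 -0.19, -0.17, -0.11; C2 -0.16, -0.17, -0.19.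

C6 is the methylene carbon of the allyl group, bonded to the ether oxygen O4 in the reactant and drawn as the terminal alkene carbon in the product. In the calculation, on the way to the transition state C6 has become more negative by 0.14 e: the largest such shift among the labelled atoms. About half of the shift in charge on the labelled atoms is done by the transition state.

Bond by bond, the Wiberg order (IAO basis, at B3LYP-D3(BJ)/def2-SVP) at the reactant end of the path, the transition state, the product end: C9-C12 0.00, 0.35, 0.94; O4-C6 0.94, 0.27, 0.00; C8-O4 1.00, 1.47, 1.80; C6-C1 1.02, 1.53, 1.96; C9-C8 1.38, 1.16, 0.96; C1-C12 1.97, 1.42, 1.04; C9-C13 1.46, 1.29, 1.03; C8-C2 1.38, 1.17, 1.07; C13-C5 1.33, 1.44, 1.68; C10-C2 1.46, 1.63, 1.77.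

O4-C6 joins the ether oxygen to the allyl methylene group, and C9-C12 joins the ring carbon next to the oxygen-bearing carbon to the far end of the allyl chain. Along the computed path, at the transition state O4-C6, which breaks, has gone through 72% of its change in bond order, the most among the bonds that form or break, and C9-C12, which forms, through 37%, the least. C9-C12 and O4-C6 make up 52% and 48% of the stretching of the two forming and breaking bonds in the transition state's imaginary mode (339i cm-1): about even shares.

Two of the changing bonds end at C6, the one to the oxygen O4 and the one to the central allyl carbon C1. Reactant end of the path, transition state, product end: in that order, the sum of the Wiberg orders of the changing bonds that end at one atom: C6 (O4-C6 and C6-C1): 1.96, 1.80, 1.96, the transition state's the lowest of the three.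

Six of the labelled atoms, C9, C8, O4, C6, C1 and C12, form the chair-shaped ring of the transition state. For this rearrangement of the allyl group from oxygen to ring carbon the calculation gives a 39.6 kcal/mol barrier in electronic energy above the reactant at its lowest located minimum at ωB97M-V/def2-TZVP//B3LYP-D3(BJ)/def2-SVP in the gas phase.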